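A: The forecaster could see the drawn structures and the bonds that change. It could see no number of the calculation.

B: Then start from the drawing. What is there to look at?

A: The step as drawn is `COc1ccc([C:1](=[O:9])[SiH3:8])cc1>>COc1ccc([C:1][O:9][SiH3:8])cc1`.

B: What is bonded to what on the left?

A: C1 carries the para-methoxyphenyl ring, Si8 and O9, the oxygen by a double bond. Si8 carries three hydrogens.

B: And on the right?

A: C1 has two neighbours, the ring and O9. Si8 is now bonded to O9. So Si8-O9 forms, Si8-C1 breaks, and C1-O9 drops to a single bond.

B: What class of step do we call that?

A: As drawn, from left to right, this step is a 1,2-shift of silicon from carbon to oxygen in an acylsilane.

B: What did the forecaster make of it?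

A: The forecaster reasoned that the affinity of silicon for oxygen would pull the shift along. It expected the step to be clearly uphill, since a singlet carbene at C1 should be far less stable than the acylsilane.

B: Would anything on the ring soften that?

A: The forecaster thought that the electron-rich ring and the lone pair on O9 would donate into the empty orbital at C1. That should help somewhat.

B: Where would that uphill step put the transition state on the path?

A: The forecaster concluded that the transition state would resemble the product and would be late.

B: With what geometry?

A: The forecaster pictured Si8-C1 as substantially broken at that point. Si8-O9 would be nearly formed.

B: And the height of the barrier?

A: The forecaster reasoned that the barrier would have to pay for carbene character largely developed at C1.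

B: Good. Now to the calculation. What are the energies counted from?

A: Barriers are counted from the reactant at its lowest located minimum; unless something else is named they are given in electronic energy, in the gas phase, at ωB97M-V/def2-TZVP//B3LYP-D3(BJ)/def2-SVP.

B: What separates the two sides of the drawing?

A: The calculation gives a reaction energy of 25.5 kcal/mol in electronic energy between the separate, relaxed molecules of the two sides at ωB97M-V/def2-TZVP//B3LYP-D3(BJ)/def2-SVP in the gas phase.

B: How high is the climb to the saddle point?

A: The computed step carries a 27.2 kcal/mol barrier in electronic energy above the reactant at its lowest located minimum at ωB97M-V/def2-TZVP//B3LYP-D3(BJ)/def2-SVP in the gas phase. The blind forecast of 31.0 kcal/mol for the barrier in electronic energy above the reactant at its lowest located minimum at ωB97M-V/def2-TZVP//B3LYP-D3(BJ)/def2-SVP in the gas phase was 3.8 kcal/mol too high.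

B: Take the silicon-carbon bond next. Where does it start, and where is it at the saddle point?

A: The path opens with an Si8-C1 distance of 1.95 Å at the reactant end of the path. The optimised saddle point has an Si8-C1 distance of 2.06 Å at the transition state. The forecast of 2.30 Å for Si8-C1 was 0.24 Å too long.

B: Then the silicon-oxygen bond, from the other end of the path.

A: The path closes with an Si8-O9 distance of 1.72 Å at the product end of the path. Back at the saddle point stands an Si8-O9 distance of 1.80 Å at the transition state. The forecast of 1.88 Å for Si8-O9 was 0.08 Å too long, which counts as a hit.

B: Lengths are one measure. What about the electrons?

A: For those, the charges are IAO charges and the bond orders are of Wiberg's kind, in the IAO basis, at B3LYP-D3(BJ)/def2-SVP.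

B: Which charges belong to the three reacting atoms?

A: They start as Si8 with a charge of 0.54 e at the reactant end of the path, C1 with a charge of 0.13 e and O9 with a charge of -0.40 e. Next come Si8 with a charge of 0.81 e at the transition state, C1 with a charge of 0.01 e and O9 with a charge of -0.49 e.

B: And the bond orders at the saddle point?

A: In the calculation there are an Si8-O9 bond order of 0.48, an Si8-C1 bond order of 0.47 and a C1-O9 bond order of 1.47.

B: How far has each of the drawn bonds come, then?

A: Si8-O9 has covered 67% of the way to its product bond order. Si8-C1 has covered 53% of the way to its product bond order.

B: Where does that put the saddle point on the path?

A: The two forming and breaking bonds have made 60% of their change in bond order on average. The blind forecast that the transition state would be late does not hold: the transition state is central.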